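The forecaster saw the drawn structures, the bonds that change, the level and the medium, but it saw no number of the calculation. The reaction as drawn is `C[N:7](C)Cc1ccc(Cl)cc1.C#C[CH2:6][Br:2]>>C#C[CH2:6][N+:7](C)(C)Cc1ccc(Cl)cc1.[Br-:2]`. As drawn, from left to right, this step is a Menshutkin reaction (an amine with an alkyl halide). Partner A is `C[N:7](C)Cc1ccc(Cl)cc1`, which bears N7, and partner B is `C#C[CH2:6][Br:2]`, which bears Br2 and C6.

In partner A, N7 carries two methyl groups and a benzyl group with a chlorine at the para position of the ring. In partner B, C6 is a methylene carbon standing between the alkyne and Br2. Neither partner carries a formal charge as drawn. Across the step, N7-C6 forms and C6-Br2 breaks. N7 bears a formal positive charge in the product, and Br2 stands as bromide. The alkyne of partner B appears unchanged on the product side. The six-membered ring of partner A also appears unchanged there, with its chlorine in place.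

From these structures the forecaster pictured a backside displacement at C6 by N7. It reasoned that charge would separate along the path. The polar medium should then favour the transition state over the neutral encounter complex. The forecaster reasoned that the alkyne beside C6 would lower the barrier relative to a simple primary alkyl bromide. An allylic or benzylic centre should do the same to a somewhat greater degree. Bromide should be a good leaving group. The chlorine on the ring was thought to reduce the donor ability of N7 only mildly through induction. The methyl and benzyl groups were thought to raise the barrier slightly. The forecaster concluded that the barrier would lie a little below that of an unactivated alkyl case.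

The forecaster reasoned that a neutral nucleophile and a departing anion would give a fairly symmetric saddle point at C6. It expected C6-Br2 to be clearly stretched from its equilibrium value. It expected N7-C6 to remain long, well beyond the final single bond. In the forecaster's view bond breaking and bond forming would be comparably advanced, and charge would be only partly developed. The forecaster concluded that the transition state would be central and neither early nor late.

In the calculation, the path runs in one stage. Its saddle point has a single imaginary frequency of 367i cm-1. Of the stretching of the two forming and breaking bonds in the imaginary mode, N7-C6 makes up 54%.

For the bond that breaks, the reactant end of the path has C6-Br2 measuring 2.02 Å at the reactant end of the path. The optimised transition state has C6-Br2 measuring 2.42 Å at the transition state. The forecast of 2.45 Å for C6-Br2 was 0.03 Å too long, which counts as a hit. For the bond that forms, the product end of the path has N7-C6 measuring 1.52 Å at the product end of the path. The saddle point itself has N7-C6 measuring 2.34 Å at the transition state. The forecast of 2.15 Å for N7-C6 was 0.19 Å too short. The three reacting atoms span an angle N7-C6-Br2 of 165° at the transition state.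

By bond order is meant the Wiberg bond order in the IAO basis, by charge the IAO charge, at B3LYP-D3(BJ)/ma-def2-SVP (with p functions on hydrogen). How far have the two bonds come? The computed structure has N7-C6 with a bond order of 0.24 at the transition state and C6-Br2 with a bond order of 0.51. N7-C6 stands at 25% of its change in bond order, and C6-Br2 stands at 44% of its change in bond order. On average the two forming and breaking bonds stand at 35% of their change in bond order. The blind forecast that the transition state would be central does not hold: the saddle point is early.

Between the two partners, partner A has given up 0.26 e of charge at the transition state, and partner B has taken up 0.26 e of charge at the transition state. The frontier orbitals are the next question. Partner A has the HOMO of partner A at -5.9 eV at B3LYP-D3(BJ)/ma-def2-SVP (with p functions on hydrogen) and the LUMO of partner A at -0.8 eV at B3LYP-D3(BJ)/ma-def2-SVP (with p functions on hydrogen). Partner B has the HOMO of partner B at -7.8 eV at B3LYP-D3(BJ)/ma-def2-SVP (with p functions on hydrogen) and the LUMO of partner B at -1.5 eV at B3LYP-D3(BJ)/ma-def2-SVP (with p functions on hydrogen). The gap from the HOMO of partner B to the LUMO of partner A at B3LYP-D3(BJ)/ma-def2-SVP (with p functions on hydrogen), 7.0 eV, is larger than the gap from the HOMO of partner A to the LUMO of partner B at B3LYP-D3(BJ)/ma-def2-SVP (with p functions on hydrogen), 4.4 eV.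

What follows is free energy (harmonic, 1 M) at PBE0-D3(BJ)/def2-TZVP on geometries from B3LYP-D3(BJ)/ma-def2-SVP (with p functions on hydrogen) in a conductor-like polarizable continuum model of acetonitrile wherever nothing else is named, with each barrier counted from the complex of the two partners; the geometries were optimised in that medium too. What does it cost each partner to take up its shape at the saddle point? The electronic distortion energy of partner A at B3LYP-D3(BJ)/ma-def2-SVP (with p functions on hydrogen) in a conductor-like polarizable continuum model of acetonitrile, 0.4 kcal/mol, is smaller than that of partner B, 13.4 kcal/mol. Opposite these two costs stands an electronic interaction energy of -12.0 kcal/mol between the two distorted partners at the transition state at B3LYP-D3(BJ)/ma-def2-SVP (with p functions on hydrogen) in a conductor-like polarizable continuum model of acetonitrile. Across the whole path the calculation gives a reaction energy of -20.5 kcal/mol in free energy (harmonic, 1 M) between the minima at the two ends of the path at PBE0-D3(BJ)/def2-TZVP//B3LYP-D3(BJ)/ma-def2-SVP (with p functions on hydrogen) in a conductor-like polarizable continuum model of acetonitrile.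

How high is the barrier itself? Keeping the structures of the saddle point and of the minima on both sides as B3LYP-D3(BJ)/ma-def2-SVP (with p functions on hydrogen) gave them, the barrier in free energy (harmonic, 1 M) above the complex of the two partners in a conductor-like polarizable continuum model of acetonitrile is 8.2 kcal/mol at B3LYP-D3(BJ)/ma-def2-SVP (with p functions on hydrogen), 8.8 kcal/mol at B3LYP-D3(BJ)/def2-TZVP, 14.8 kcal/mol at ωB97M-V/def2-TZVP, 15.0 kcal/mol at ωB97X-D/def2-TZVP and 11.7 kcal/mol at PBE0-D3(BJ)/def2-TZVP. The blind forecast of 19.0 kcal/mol for the barrier in free energy (harmonic, 1 M) above the complex of the two partners at PBE0-D3(BJ)/def2-TZVP//B3LYP-D3(BJ)/ma-def2-SVP (with p functions on hydrogen) in a conductor-like polarizable continuum model of acetonitrile was 7.3 kcal/mol too high.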